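Start with what hangs on the reacting atoms, reading this drawing: `C=C(C)[N:3]([CH3:2])[CH2:6][N:7](C)C>>C=C(C)[N:3]=[CH2:6].C[N:7](C)[CH3:2]`. Sorted by what happens to the bonds, this step stands with steps that start from one molecule, from a public data set, recomputed alike, in which likewise a carbon-nitrogen bond forms, two carbon-nitrogen bonds break and a carbon-nitrogen single bond becomes a double bond. For the class it counts which bonds change and which of them share an atom, nothing else in the molecule; no member has more than 10 non-hydrogen atoms. N3 carries three carbons: the isopropenyl group, the methyl C2 and the methylene C6. C6 bears two hydrogens and links N3 to N7, and N7 has two methyl groups of its own besides C6. The reactant is one neutral molecule, a diamine with two tertiary amine nitrogens bridged by that single methylene. The isopropenyl group is joined to N3 through a carbon of its double bond, and that carbon also bears a methyl group. C2 changes partner: C2-N3 breaks and C2-N7 forms. N7-C6 breaks as well, and C6-N3 rises to a double bond. At the saddle point, C2, N3, C6 and N7 make up a ring of four atoms. Two molecules come out. One is an imine whose new double bond joins N3 to the methylene C6, and N3 now bears the isopropenyl group as its only other substituent. The other is trimethylamine, with C2 as the third methyl group on N7. Geometries from B3LYP-D3(BJ)/def2-SVP; on them electronic energies in the gas phase, barriers from the minimum at the reactant end of the path. The barrier of this step: 80.5 kcal/mol at B3LYP-D3(BJ)/def2-SVP; 83.2 kcal/mol at ωB97M-V/def2-TZVP; the move, +2.7 kcal/mol. Its class, 162 steps computed alike, has a median of +0.1 kcal/mol for that change, with eight of ten from -2.4 kcal/mol to +4.5 kcal/mol: this step lies inside that span. A small median move, +0.1 kcal/mol: the allowance is what to mind; take the barrier at B3LYP-D3(BJ)/def2-SVP of a next step computed alike and add the median of its class; the barrier at ωB97M-V/def2-TZVP should lie within 4.4 kcal/mol of that: the sum lay that near in eight of ten or more of the steps counted. For this step the sum of 80.5 kcal/mol and the median is 80.6 kcal/mol; the barrier at ωB97M-V/def2-TZVP is 83.2 kcal/mol, 2.6 kcal/mol away, within the allowance; without the median the distance is 2.7 kcal/mol. This step is one of the 162 steps counted.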